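The forecaster could see two drawn molecules, the product, and which bonds change. It could see no energy, no distance and no bond order. The reaction is `C[C:7]1=[CH:4]C[CH:2]=[CH:5]1.O=C[CH:3]=[CH2:9]>>C[C:7]1=[CH:5][C@H:2]2C[C@@H:4]1[CH2:9][C@H:3]2C=O`, and partner A is `C[C:7]1=[CH:4]C[CH:2]=[CH:5]1`, which bears C2, C4, C5 and C7, and partner B is `[CH2:9]=[CH:3]C=O`, which bears C3 and C9.

What do the drawings alone say? Partner A is a five-membered carbon ring with two double bonds and a methyl group on C7. Partner B is a double bond between C3 and C9, where C3 bears the aldehyde group and C9 is a methylene end. C4-C9 forms and C2-C3 forms. C7-C5 rises to a double bond. C4-C7, C5-C2 and C9-C3 each drop to a single bond. The reacting atoms make up a ring of six atoms at the transition state, which is endo with partner B s-cis.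

Which of the new bonds would be tighter at the saddle point? The forecaster reasoned that the aldehyde group concentrates the frontier orbital of the alkene at its unsubstituted end, so that C9 should bond most tightly. It thought that the methyl group on C7 makes the neighbouring C4 the more nucleophilic terminus. C4-C9 was therefore expected to be the shorter contact and C2-C3 the longer one. The forecaster argued that the methyl group next to C4 would keep C4-C9 from closing up too much.

How high should the barrier be, and where on the path should the saddle point lie? The forecaster reasoned that the ring already fixes the two double bonds in the reactive arrangement, so the barrier should be low. It expected the aldehyde group to bring the barrier down further. The forecaster concluded that a low barrier and a strong release of energy should go with an early transition state, in which both new bonds would still be long.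

Now the optimised saddle point, beginning with the contact at the methylene end. It shows a C4-C9 distance of 2.01 Å at the transition state. On that length, the forecast of 2.15 Å for C4-C9 was 0.14 Å too long, which counts as a hit.

The contact at the aldehyde-bearing carbon comes next. The same structure has a C2-C3 distance of 2.68 Å. The forecast of 2.45 Å for C2-C3 was 0.23 Å too short.

How far have the two bonds come? Here by bond order is meant the Wiberg bond order in the IAO basis, by charge the IAO charge, at B3LYP-D3(BJ)/def2-SVP. In these terms C4-C9 has covered 49% of the way to its product bond order at the transition state, while C2-C3 has covered 18% of the way to its product bond order. In addition, on average the two forming bonds stand at 33% of their change in bond order. As to the place of the saddle point on the path, the blind forecast that the transition state would be early holds: the saddle point is early.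

What remains is the height of the climb. For the energies, barriers are counted from the separated molecules; unless something else is named they are given in electronic energy, in the gas phase, at ωB97M-V/def2-TZVP//B3LYP-D3(BJ)/def2-SVP. The calculation arrives at a barrier of 10.7 kcal/mol in electronic energy above the separated molecules at ωB97M-V/def2-TZVP//B3LYP-D3(BJ)/def2-SVP in the gas phase. Against this value, the blind forecast of 15.5 kcal/mol for the barrier in electronic energy above the separated molecules at ωB97M-V/def2-TZVP//B3LYP-D3(BJ)/def2-SVP in the gas phase was 4.8 kcal/mol too high.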